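`C=C(O[Si](C)(C)C)/[CH:8]=[CH:3]\[CH:4]=[CH:9]/[CH3:6]`

I need one new bond, H6-C8, and one lost bond, H6-C6, in `C=C(O[Si](C)(C)C)/[CH:8]=[CH:3]\[CH:4]=[CH:9]/[CH3:6]>>C=C(O[Si](C)(C)C)[CH2:8]/[CH:3]=[CH:4]\[CH:9]=[CH2:6]`. I walk the chain from end to end. C6 is a methyl carbon at one end, and it carries H6. C8 stands at the other end, joined to the carbon that bears the trimethylsilyloxy group and the methylene end. So the path of H6 runs between two carbons of a chain of five: C6, C9, C4, C3, C8. H6-C6 breaks. H6-C8 forms. The double bonds have to move as well. C6-C9 rises to a double bond. C4-C3 rises to a double bond. C9-C4 drops to a single bond. C3-C8 drops to a single bond. I count two double bonds in this chain on the left side and two on the right. The trimethylsilyloxy group and its neighbouring methylene end stay as drawn.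

The step drawn here, read from left to right, is a [1,5]-sigmatropic hydrogen shift.

That settles the bonds, and I move on to the energies. How high is the barrier? What is the reaction energy? How far do these numbers differ from level to level? I keep all three questions open for now.

I fix the structures. The saddle point and the minima on both sides were optimised at B3LYP-D3(BJ)/def2-SVP. Every other level here is a single point on those structures. Barriers are counted from the reactant at its lowest located minimum; unless something else is named they are given in electronic energy, in the gas phase, at B3LYP-D3(BJ)/def2-SVP.

I begin with the optimisation's own level. For this step the calculation finds a 39.5 kcal/mol barrier in electronic energy above the reactant at its lowest located minimum at B3LYP-D3(BJ)/def2-SVP in the gas phase. For the two sides it has a 4.0 kcal/mol reaction energy in electronic energy between the separate, relaxed molecules of the two sides at B3LYP-D3(BJ)/def2-SVP in the gas phase.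

Next I strike off the dispersion term and keep the basis set. What do the energies say then? The single points yield a 40.8 kcal/mol barrier in electronic energy above the reactant at its lowest located minimum at B3LYP/def2-SVP//B3LYP-D3(BJ)/def2-SVP in the gas phase. Across the two sides they yield a 4.9 kcal/mol reaction energy in electronic energy between the separate, relaxed molecules of the two sides at B3LYP/def2-SVP//B3LYP-D3(BJ)/def2-SVP in the gas phase. At B3LYP-D3(BJ)/def2-SVP, in electronic energy, the D3(BJ) dispersion term lowers the barrier, counted from the reactant at its lowest located minimum, by 1.2 kcal/mol.

I go on to another level. What does it give on those structures? Its single points return a 37.8 kcal/mol barrier in electronic energy above the reactant at its lowest located minimum at PBE0-D3(BJ)/def2-TZVP//B3LYP-D3(BJ)/def2-SVP in the gas phase. For the two sides they return a 3.8 kcal/mol reaction energy in electronic energy between the separate, relaxed molecules of the two sides at PBE0-D3(BJ)/def2-TZVP//B3LYP-D3(BJ)/def2-SVP in the gas phase. Set against B3LYP-D3(BJ)/def2-SVP, PBE0-D3(BJ)/def2-TZVP//B3LYP-D3(BJ)/def2-SVP lowers the barrier, counted from the reactant at its lowest located minimum, by 1.7 kcal/mol, both in electronic energy in the gas phase.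

One level remains, and I ask it the same two questions. The calculation now has a 40.7 kcal/mol barrier in electronic energy above the reactant at its lowest located minimum at ωB97X-D/6-311+G(d,p)//B3LYP-D3(BJ)/def2-SVP in the gas phase. Between the two sides stands a 1.7 kcal/mol reaction energy in electronic energy between the separate, relaxed molecules of the two sides at ωB97X-D/6-311+G(d,p)//B3LYP-D3(BJ)/def2-SVP in the gas phase. Set against B3LYP-D3(BJ)/def2-SVP, ωB97X-D/6-311+G(d,p)//B3LYP-D3(BJ)/def2-SVP raises the barrier, counted from the reactant at its lowest located minimum, by 1.1 kcal/mol, both in electronic energy in the gas phase.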